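`CC(C)(N[C:8](C)([OH:2])[CH3:4])[CH:9]=[O:7]`

Look at the two structures with me, and hear the forecaster before any number. The forecaster thought of a methyl group handed from one carbon to another inside one molecule, coupled to a proton shift between two oxygens. It reasoned that O2 would become a carbonyl oxygen on giving up H2, and that the amide growing at C8 would push out the methyl carbon C4 with its electron pair. The forecaster pictured that methyl as carbanion-like and expected it to be delivered to the aldehyde carbon C9 while O7 takes up H2.

What can you read off the drawing yourself? The reactant is `CC(C)(N[C:8](C)([OH:2])[CH3:4])[CH:9]=[O:7]` and the product is `CC(C)(N[C:8](C)=[O:2])[CH:9]([OH:7])[CH3:4]`. Between them C8-C4 breaks and C4-C9 forms. O2-H2 breaks and O7-H2 forms. C8-O2 rises to a double bond, and C9-O7 drops to a single bond. The six reacting atoms make up a ring at the saddle point.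

How costly should this be? The forecaster argued that a methyl group has no lone pair and no pi system to support a bridged arrangement, so the transfer should be expensive. It reasoned that negative charge on carbon would be poorly spread out. It thought that the proton shift would help both carbons, and that the amide would make the step clearly exothermic. The forecaster judged that the exothermicity would pull the saddle point toward the reactant, but that the intrinsic difficulty of methyl transfer would keep the geometry near the middle of the carbon-carbon exchange. The forecaster expected a stretched C8-C4 bond and a proton well advanced toward O7.

Now the calculation. Where do the four distances stand? The saddle point shows 2.24 Å for C4-C9 and 1.45 Å for O7-H2 and 2.24 Å for C8-C4 and 1.04 Å for O2-H2 at the transition state. A word on definitions comes next: the bond orders are of Wiberg's kind, in the IAO basis and the charges are IAO charges, at B3LYP-D3(BJ)/def2-SVP on the data set's geometries. The calculation gives C8-C4 with a bond order of 0.37 at the transition state and C4-C9 with a bond order of 0.39. For the proton it gives O2-H2 with a bond order of 0.63 and O7-H2 with a bond order of 0.23. On how far the carbon bonds have come: C8-C4 has made 62% of its change in bond order, and C4-C9 has made 39% of its change in bond order. On the two bonds to hydrogen: O2-H2 and O7-H2 are about equally far along at the transition state. And the methyl carbon itself? The calculation gives C4 with a charge of -0.59 e at the transition state. Over all four bonds, on average the four forming and breaking bonds stand at 37% of their change in bond order.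

You need a convention before any energy: energies are given in electronic energy at B3LYP-D3/TZVP in the gas phase, unless something else is named, and a barrier is counted from the reactant as the data set optimised it on its own. Bond orders and charges are ours, at B3LYP-D3(BJ)/def2-SVP on the geometries of the RGD1 data set; the energies are that set's own, at B3LYP-D3/TZVP; the set assigned the saddle point to this reaction with a trained classifier, and it reports no path followed from it at a DFT level. How high is the climb? The calculation gives a 53.4 kcal/mol barrier in electronic energy at B3LYP-D3/TZVP in the gas phase (above the reactant as the data set optimised it on its own). Between the two sides it gives a reaction energy of -22.6 kcal/mol in electronic energy at B3LYP-D3/TZVP in the gas phase (between the molecules of the two sides, each as the data set optimised it on its own). For the way back it gives a 76.0 kcal/mol reverse barrier in electronic energy at B3LYP-D3/TZVP in the gas phase (above the product as the data set optimised it on its own).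

Now take the verdicts item by item. On the barrier: the blind forecast of 50.0 kcal/mol for the barrier in electronic energy at B3LYP-D3/TZVP in the gas phase (above the reactant as the data set optimised it on its own) came out 3.4 kcal/mol too low. On the breaking carbon-carbon bond: the blind forecast of 2.15 Å for C8-C4 at the transition state came out 0.09 Å too short, which counts as a hit. On the proton's new bond: the forecast of 1.25 Å for O7-H2 came out 0.20 Å too short. On the position of the saddle point: the blind forecast that the transition state would be central does not hold: the transition state is early.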